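Question: for the ring opening `O[C:2]1=[CH:8][CH2:3][O:4][NH:1]1>>[H]/[O+]=[C:2](\[CH:8]=[CH2:3])[NH:1][O-:4]`, how high is the barrier at each level applied to it, and how does the number move from one level to the next?

Answer. The reactant `O[C:2]1=[CH:8][CH2:3][O:4][NH:1]1` is drawn as a five-membered ring. C2 bears a hydroxyl group and is joined to the ring nitrogen N1, which carries one hydrogen. C2 is double-bonded to C8, C8 is joined to the methylene carbon C3, and C3 is joined to the ring oxygen O4, which is bonded to N1 in turn. In the product `[H]/[O+]=[C:2](\[CH:8]=[CH2:3])[NH:1][O-:4]` the ring is open. The bond C3-O4 breaks. The bond C3-C8 rises to a double bond, and C2-C8 drops to a single bond, so a vinyl group now sits on C2. The oxygen on C2 is drawn with a double bond to carbon and a positive formal charge, while O4 stays on N1 and carries a negative formal charge. The atoms N1 and C2 remain linked throughout. At the saddle point the reacting atoms form a ring of five atoms. The saddle point and the minima on both sides of it were optimised at B3LYP-D3(BJ)/def2-SVP in the gas phase; every other level is applied to those structures as they stand.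

Three things are open. How high is the barrier at the level of the geometries? What do the other two levels give for it? By how much does each of them move it?

One convention comes ahead of the energies: energies are given in electronic energy at B3LYP-D3(BJ)/def2-SVP in the gas phase, unless something else is named, and a barrier is counted from the minimum at the reactant end of the path.

For the barriers, with the saddle point and the minima on both sides kept as optimised at B3LYP-D3(BJ)/def2-SVP, the barrier in electronic energy above the minimum at the reactant end of the path in the gas phase comes to 26.1 kcal/mol at B3LYP-D3(BJ)/def2-SVP, 26.5 kcal/mol at B3LYP/def2-SVP and 31.5 kcal/mol at ωB97M-V/def2-TZVP.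

The energy balance of the opening comes next. At the level of the geometries the calculation finds a reaction energy of -0.4 kcal/mol in electronic energy between the minima at the two ends of the path at B3LYP-D3(BJ)/def2-SVP in the gas phase. The single points yield a reaction energy of -0.3 kcal/mol in electronic energy between the minima at the two ends of the path at B3LYP/def2-SVP//B3LYP-D3(BJ)/def2-SVP in the gas phase, and then a reaction energy of 6.7 kcal/mol in electronic energy between the minima at the two ends of the path at ωB97M-V/def2-TZVP//B3LYP-D3(BJ)/def2-SVP in the gas phase.

Now the shifts of the barrier, in the same order of levels. Set against B3LYP-D3(BJ)/def2-SVP, B3LYP/def2-SVP//B3LYP-D3(BJ)/def2-SVP moves the barrier, counted from the minimum at the reactant end of the path, by 0.4 kcal/mol, which counts as about the same, both in electronic energy in the gas phase. Set against B3LYP-D3(BJ)/def2-SVP, ωB97M-V/def2-TZVP//B3LYP-D3(BJ)/def2-SVP raises the barrier, counted from the minimum at the reactant end of the path, by 5.5 kcal/mol, both in electronic energy in the gas phase.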